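The diene `[CH2:1]=[CH:6][C:8](=[CH2:5])C#N` carries a cyano group on C8, one of its two inner carbons, while both ends, C1 and C5, are plain methylene groups. The alkene `CC(=O)/[CH:3]=[CH:9]/Cl` bears an acetyl group on C3 and a chlorine atom on C9. In the step `N#C[C:8]([CH:6]=[CH2:1])=[CH2:5].CC(=O)/[CH:3]=[CH:9]/Cl>>CC(=O)[C@@H:3]1[CH2:5][C:8](C#N)=[CH:6][CH2:1][C@H:9]1Cl` two bonds form, C1-C9 and C5-C3. C6-C8 rises to a double bond. C1-C6, C8-C5 and C9-C3 each drop to a single bond. The product is a ring of six atoms in which the cyano group still stands on a double bond. At the saddle point the reacting atoms form a ring of six atoms in an endo approach, with the acetyl carbonyl group s-cis to the C3-C9 double bond.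

The forecaster reasoned that the cyano group drains electrons from the diene and that acetyl and chlorine do likewise on the alkene. With both partners poor in electrons, it reasoned that the usual pairing of a giving and a taking partner would be missing. The barrier was therefore expected to lie somewhat above that of an unactivated pair. For the reaction energy the forecaster argued that the exchange of two pi bonds for two sigma bonds should outweigh everything else. It thought that the conjugation of the cyano group would persist, while that of the enone would be given up.

How high is the climb? The convention comes beforehand: barriers are counted from the separated molecules; unless something else is named they are given in electronic energy, in the gas phase, at ωB97M-V/def2-TZVP//B3LYP-D3(BJ)/def2-SVP. The saddle point then stands as a 16.7 kcal/mol barrier in electronic energy above the separated molecules at ωB97M-V/def2-TZVP//B3LYP-D3(BJ)/def2-SVP in the gas phase. The blind forecast of 25.0 kcal/mol for the barrier in electronic energy above the separated molecules at ωB97M-V/def2-TZVP//B3LYP-D3(BJ)/def2-SVP in the gas phase lies 8.3 kcal/mol over the calculated value. Across the step the calculation finds a reaction energy in electronic energy between the separate, relaxed molecules of the two sides at ωB97M-V/def2-TZVP//B3LYP-D3(BJ)/def2-SVP in the gas phase that comes to -49.5 kcal/mol. As to this energy, the blind forecast of -38.0 kcal/mol for the reaction energy in electronic energy between the separate, relaxed molecules of the two sides at ωB97M-V/def2-TZVP//B3LYP-D3(BJ)/def2-SVP in the gas phase lies 11.5 kcal/mol over the calculated value.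

The same saddle point can be quoted with other numbers: on the geometries optimised at B3LYP-D3(BJ)/def2-SVP, the saddle point's and those of the minima on both sides, the barrier in electronic energy above the separated molecules in the gas phase comes to 9.9 kcal/mol at B3LYP-D3(BJ)/def2-SVP, 22.0 kcal/mol at B3LYP/6-31G(d), 15.9 kcal/mol at M06-2X/def2-TZVP and 16.7 kcal/mol at ωB97M-V/def2-TZVP. Counted as shifts, set against B3LYP-D3(BJ)/def2-SVP, B3LYP/6-31G(d)//B3LYP-D3(BJ)/def2-SVP raises the barrier, counted from the separated molecules, by 12.1 kcal/mol, both in electronic energy in the gas phase. Likewise, set against B3LYP-D3(BJ)/def2-SVP, M06-2X/def2-TZVP//B3LYP-D3(BJ)/def2-SVP raises the barrier, counted from the separated molecules, by 6.0 kcal/mol, both in electronic energy in the gas phase. The medium comes next. For toluene, going from the gas phase to a conductor-like polarizable continuum model of toluene at B3LYP-D3(BJ)/def2-SVP, in electronic energy, moves the barrier, counted from the separated molecules, by 0.0 kcal/mol, which counts as about the same, and going from the gas phase to the SMD (solvation model based on density) continuum model of toluene at B3LYP-D3(BJ)/def2-SVP, in electronic energy, moves the barrier, counted from the separated molecules, by 0.2 kcal/mol, which counts as about the same. For acetonitrile, going from the gas phase to a conductor-like polarizable continuum model of acetonitrile at B3LYP-D3(BJ)/def2-SVP, in electronic energy, moves the barrier, counted from the separated molecules, by 0.1 kcal/mol, which counts as about the same, and going from the gas phase to the SMD (solvation model based on density) continuum model of acetonitrile at B3LYP-D3(BJ)/def2-SVP, in electronic energy, moves the barrier, counted from the separated molecules, by 0.8 kcal/mol, which counts as about the same.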